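`C/[C:1](C1CC1)=[S+:4]\[O-:7].CC(=O)[C:3]#[CH:2]`

We begin at the board with the groups. C1 carries a methyl group and a cyclopropyl group and is double-bonded to S4, and S4 carries O7, with the formal positive charge on S4 and the formal negative charge on O7. In the other partner C2 is the terminal alkyne carbon, still bearing its hydrogen, and C3 bears the acetyl group. We write the step out: `C/[C:1](C1CC1)=[S+:4]\[O-:7].CC(=O)[C:3]#[CH:2]>>CC(=O)[C:3]1=[CH:2][C@@:1](C)(C2CC2)[S:4][O:7]1`.

As drawn, from left to right, this step is a 1,3-dipolar cycloaddition of a sulfine (a thiocarbonyl oxide) to an alkyne.

Reading the drawing, C1-C2 forms, O7-C3 forms, and C1-S4 drops to a single bond. A double bond remains between C2 and C3, inside a five-membered ring of C1, C2, C3, O7 and S4.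

The forecaster reasoned that the acetyl group should make C2 the electrophilic end and that C1 should be the nucleophilic end of the dipole. It thought the methyl and cyclopropyl groups should raise the filled orbital of the dipole. It expected some cost at C1 from the new quaternary centre. The forecaster argued that sulfines should be only moderately reactive and that the triple bond would have to bend. For the energy of the whole step, the forecaster reasoned that two new sigma bonds should release a great deal of energy, but that a weak sulfur-oxygen single bond and the lost charge separation should hold that back.

So how high is the climb? The level is ωB97M-V/def2-TZVP//B3LYP-D3(BJ)/def2-SVP in the gas phase and the energies are given in electronic energy, unless something else is named; a barrier is counted from the separated molecules. For this saddle point we arrive at a barrier in electronic energy above the separated molecules at ωB97M-V/def2-TZVP//B3LYP-D3(BJ)/def2-SVP in the gas phase that comes to 19.7 kcal/mol. The blind forecast of 17.0 kcal/mol for the barrier in electronic energy above the separated molecules at ωB97M-V/def2-TZVP//B3LYP-D3(BJ)/def2-SVP in the gas phase came out 2.7 kcal/mol too low.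

Let us now walk through the kinds of energy, one entry at a time. Next on the board comes a barrier in electronic energy with zero-point energy above the separated molecules at ωB97M-V/def2-TZVP//B3LYP-D3(BJ)/def2-SVP in the gas phase that comes to 20.7 kcal/mol. Then we write a barrier in enthalpy above the separated molecules at ωB97M-V/def2-TZVP//B3LYP-D3(BJ)/def2-SVP in the gas phase that comes to 20.1 kcal/mol. Beneath it stands a barrier in free energy (harmonic, 1 atm) above the separated molecules at ωB97M-V/def2-TZVP//B3LYP-D3(BJ)/def2-SVP in the gas phase that comes to 33.0 kcal/mol. Beside that entry goes a barrier in free energy (low modes after Grimme, 1 atm) above the separated molecules at ωB97M-V/def2-TZVP//B3LYP-D3(BJ)/def2-SVP in the gas phase that comes to 34.2 kcal/mol.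

For dissolved molecules, the standard state of a free energy is a concentration of a mole per litre, and the gas counterpart is a fixed pressure. With that reference we write a barrier in free energy (harmonic, 1 M) above the separated molecules at ωB97M-V/def2-TZVP//B3LYP-D3(BJ)/def2-SVP in the gas phase that comes to 31.1 kcal/mol. The final entry of this column is a barrier in free energy (low modes after Grimme, 1 M) above the separated molecules at ωB97M-V/def2-TZVP//B3LYP-D3(BJ)/def2-SVP in the gas phase that comes to 32.3 kcal/mol.

Now we keep the geometries and change the method. The barrier in electronic energy above the separated molecules in the gas phase, always with the saddle point and the minima on both sides as optimised at B3LYP-D3(BJ)/def2-SVP, comes to 9.3 kcal/mol at B3LYP-D3(BJ)/def2-SVP, 20.1 kcal/mol at M06-2X/def2-TZVP, 17.3 kcal/mol at ωB97X-D/6-311+G(d,p) and 19.7 kcal/mol at ωB97M-V/def2-TZVP. Going from B3LYP-D3(BJ)/def2-SVP to M06-2X/def2-TZVP//B3LYP-D3(BJ)/def2-SVP, in electronic energy in the gas phase, raises the barrier, counted from the separated molecules, by 10.8 kcal/mol. Going from B3LYP-D3(BJ)/def2-SVP to ωB97X-D/6-311+G(d,p)//B3LYP-D3(BJ)/def2-SVP, in electronic energy in the gas phase, raises the barrier, counted from the separated molecules, by 8.0 kcal/mol.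

Where does the step lead? The path ends with a reaction energy of -45.2 kcal/mol in electronic energy between the minima at the two ends of the path at ωB97M-V/def2-TZVP//B3LYP-D3(BJ)/def2-SVP in the gas phase. The geometry's own method returns a reaction energy of -52.8 kcal/mol in electronic energy between the minima at the two ends of the path at B3LYP-D3(BJ)/def2-SVP in the gas phase. The separate molecules show a reaction energy of -53.0 kcal/mol in electronic energy between the separate, relaxed molecules of the two sides at ωB97M-V/def2-TZVP//B3LYP-D3(BJ)/def2-SVP in the gas phase. The blind forecast of -31.0 kcal/mol for the reaction energy in electronic energy between the separate, relaxed molecules of the two sides at ωB97M-V/def2-TZVP//B3LYP-D3(BJ)/def2-SVP in the gas phase came out 22.0 kcal/mol too high.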